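How high is the barrier for this step, and what does its transition state look like?

Let us begin with the drawing: `C1CCCCN1CCn1c2[n:7]cccc2cc1[C@H]1OCCC1.c1c(ccc(c1)[CH2:3][Br:4])F>>[C@@H]1(c2n(CCN3CCCCC3)c3c(ccc[n+:7]3[CH2:3]c3ccc(F)cc3)c2)CCCO1.[Br-:4]`. On the left, N7 is a ring nitrogen of the six-membered ring of the substrate. The ring carbon next to N7 is a fusion carbon, and it carries a second nitrogen, which belongs to the five-membered ring. That nitrogen bears a two-carbon chain capped by a piperidine ring. The fluorobenzyl bromide offers C3, a methylene carbon carrying Br4 and a benzene ring with a para fluorine. So N7-C3 forms and C3-Br4 breaks.

The step is a halide displacement at carbon by a pyridine-type nitrogen.

Before any calculation, a forecaster would weigh the structures. The forecaster reasoned that two neutral partners must become a cation and an anion, with nothing but their mutual attraction to ease that. It reasoned that the benzylic carbon should be a good substitution centre. It also expected the neighbouring nitrogen to make N7 more nucleophilic, while the chain on that nitrogen should cost some energy. From these opposing pulls the forecaster judged a figure for the barrier. The forecaster thought the carbon-bromine bond should be clearly stretched at the transition state, and that the new bond should stand close to a finished one.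

On the reactant side the calculation yields C3-Br4 of length 1.97 Å at the reactant end, and the product side shows N7-C3 measuring 1.50 Å in the path's last minimum. Now to the saddle point itself. Its geometry has N7-C3 measuring 1.98 Å and C3-Br4 at 2.62 Å at the saddle. On the forming bond, the forecast of 2.05 Å for N7-C3 proved 0.07 Å too long. The guess of 2.50 Å for C3-Br4 turned out 0.12 Å too short.

How much bonding is present in that picture? Charges and Wiberg bond orders are those of GFN2-xTB. The saddle point carries an N7-C3 bond order of 0.37 in the transition structure and a C3-Br4 bond order of 0.42. Though slightly shorter than its forecast length, the new bond is less complete than the nearly finished one that the forecaster described in words. And which partner gives charge away? The substrate has given up charge at the transition state, and the fluorobenzyl bromide has taken up charge at the transition state.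

Now for the height of the step. OrbMol v2 (a neural network potential) yielded both geometries and energies. Counting starts at the complex of the two partners, in gas-phase electronic energy, unless noted. The climb comes out as a barrier of 30.9 kcal/mol. The blind guess of 22.5 kcal/mol for the barrier was 8.4 kcal/mol too low. The path was followed from one initial conformer. The potential aims to copy ωB97M-V with def2-TZVPD.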